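What separates the barrier of the step `C/[CH:6]=[CH:3]/[CH:8]=[CH:7]\[C:2](OC(F)(F)F)=[C:9]=O>>C[C@@H:6]1[CH:3]=[CH:8][CH:7]=[C:2](OC(F)(F)F)[C:9]1=O` between two kinds of calculation, where does this step stand among its class, and what is to be allowed for on a next step of that class?

As drawn, from left to right, this step is a six-electron ring closure of a dienylketene to a cyclohexa-2,4-dienone.

One bond has to be made, C9-C6, and none has to be broken outright. C9-C2 drops to a single bond, C7-C8 drops to a single bond and C3-C6 drops to a single bond. C2-C7 rises to a double bond and C8-C3 rises to a double bond.

In the open-chain reactant, C9 is the ketene carbon, doubly bonded to its oxygen and to C2. C2 carries a trifluoromethoxy group and is bonded to C7. C7 and C8 share a cis double bond, and C3 and C6 share a trans double bond. C6 is the chain end, bearing a methyl group and one hydrogen.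

New in the product is a six-membered carbon ring. C9 is now a ring ketone carbon, and C6 is a ring stereocentre bearing the methyl group and a hydrogen.

On geometries from B3LYP-D3(BJ)/def2-SVP throughout: electronic energies in the gas phase, with barriers from the reactant at its lowest located minimum.

From B3LYP/def2-SVP to B3LYP-D3(BJ)/def2-SVP this step's barrier goes from 6.8 kcal/mol to 4.3 kcal/mol: by -2.5 kcal/mol.

For that change the class's median is -2.0 kcal/mol over 115 steps computed alike; eight of ten lie between -3.6 kcal/mol and -1.0 kcal/mol; this step lies inside that span.

An estimate for a next step of the class computed alike: its barrier at B3LYP/def2-SVP and the class's median on top, 1.6 kcal/mol either way, for the barrier at B3LYP-D3(BJ)/def2-SVP; eight of ten or more of the counted steps bear that out.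

If nothing is added, this step's barrier at B3LYP/def2-SVP is 2.5 kcal/mol off the one at B3LYP-D3(BJ)/def2-SVP; with the median added the sum reads 4.8 kcal/mol and misses by 0.5 kcal/mol: within the allowance.

This step is itself among the 115 steps counted.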